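At the reactant end of the path no bond has started to change, and the two molecules are those on the left of the reaction `N#CC[N:8]=[N+:7]=[N-:6].CC[C:1]#[CH:2]>>CC[c:1]1[n:8](CC#N)[n:7][n:6][cH:2]1`. The step drawn here, read from left to right, is a 1,3-dipolar cycloaddition of an azide to an alkyne. The azide `N#CC[N:8]=[N+:7]=[N-:6]` holds a chain of three nitrogen atoms, N8, N7 and N6. As drawn, N8 is double-bonded to N7 and N7 is double-bonded to N6; N7 carries a formal positive charge and the terminal N6 a formal negative charge. N6 bears no substituent. N8 bears the cyanomethyl group, whose methylene carbon joins N8 to the cyano group. The alkyne `CC[C:1]#[CH:2]` has its triple bond between C1 and C2. C1 bears an ethyl group, attached through that group's methylene carbon, and C2 bears a hydrogen atom and stands at the end of the carbon chain.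

Two bonds form in this step. N8-C1 is a new bond between the substituted nitrogen end of the azide and the alkyne carbon that bears the ethyl group. N6-C2 is a new bond between the unsubstituted nitrogen end and the alkyne carbon that bears the hydrogen atom. No bond breaks as drawn: the three nitrogen atoms stay linked in their chain, and C1 stays bonded to C2. The three bonds N8-N7, N7-N6 and C1-C2 each go down in computed bond order. At the saddle point the reacting atoms form a ring of five atoms: C1, C2, N6, N7 and N8.

The product `CC[c:1]1[n:8](CC#N)[n:7][n:6][cH:2]1` is a triazole with a five-membered ring, which runs C1, N8, N7, N6, C2 and back to C1. The cyanomethyl group stands on N8 and the ethyl group on C1, so the two groups sit on neighbouring ring atoms. C2 carries its hydrogen atom, and N6 and N7 carry no substituent.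

Energies are electronic, at B3LYP-D3(BJ)/def2-SVP in the gas phase, counted from the complex of the two partners; how far a bond has come means the share made of its change in Wiberg bond order between the path's two ends. The barrier comes to 17.6 kcal/mol, the reaction energy to -70.1 kcal/mol. The saddle point in numbers: N8-C1 2.25 Å (bond order 0.24) and N6-C2 2.14 Å (bond order 0.32). On the mean the two forming bonds have come 21% of their way at the saddle point; the 145 steps of its class computed alike show a median of 22%, eight of ten between 21% and 24%: this step lies at the lower edge of that span. Of these steps the half with a reaction energy of -66.6 kcal/mol or under has its saddle points at a median of 21%, the other half at 22%: in this class the two halves do not part clearly; this step is of the more downhill half. Three classes, computed alike and ordered by their median reaction energies, each with that median and, behind it, the median of how far the bonds have come at its saddle points: this step's own class, 145 steps: -66.6 kcal/mol, 22%; 32 steps of the kind a cycloreversion of a primary ozonide to a carbonyl oxide and a carbonyl compound: -10.1 kcal/mol, 54%; 45 steps of the kind a loss of dihydrogen from a cyclohexa-1,4-diene to an arene: -3.4 kcal/mol, 47%.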